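Which bonds change when this ring gives up carbon dioxide, and where does its aryl group end up?

Let us start with what sits on the reacting atoms as drawn. The reactant is `O=[c:7]1[o:5][n:6][c:3](-[c:8]2ccccc2-c2ccncc2)[o:4]1`, a five-membered ring of C7, O5, N6, C3 and O4. C7 carries a carbonyl oxygen outside the ring and stands between the two ring oxygens, O5 and O4. C3 stands between O4 and N6, is joined to N6 by a double bond, and has a benzene ring as its one substituent, bonded through C8. N6 carries no substituent, and its other neighbour is O5. The carbon next to C8 on the benzene ring carries a pyridine ring, attached through the carbon para to the pyridine nitrogen.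

The reaction as drawn is `O=[c:7]1[o:5][n:6][c:3](-[c:8]2ccccc2-c2ccncc2)[o:4]1>>O=[C:7]=[O:5].c1cc[c:8]([N:6]=[C:3]=[O:4])c(-c2ccncc2)c1`. As drawn, from left to right, this step is a loss of carbon dioxide from a dioxazolone to an isocyanate (the Lossen type).

Now the bonds. C8 changes partners: C8-C3 breaks and C8-N6 forms, so the benzene ring passes from C3 to N6. The ring opens at two other places: N6-O5 breaks and C7-O4 breaks. That cuts the five-membered ring into two fragments. One fragment is C7 with O5 and the carbonyl oxygen, and here O5-C7 rises to a double bond, giving carbon dioxide, `O=C=O`. The other fragment is N6, C3 and O4, and here C3-O4 rises to a double bond, giving the isocyanate `[O:4]=[C:3]=[N:6][c:8]1ccccc1-c1ccncc1`: C3 now bears two double bonds, to N6 and to O4, and N6 bears the benzene ring at C8. The pyridine ring stays where it was on the benzene ring, and none of its bonds appears among the changes.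

On geometries from B3LYP-D3(BJ)/def2-SVP throughout: electronic energies in the gas phase, with barriers from the reactant at its lowest located minimum. From B3LYP-D3(BJ)/def2-SVP to B3LYP-D3(BJ)/def2-TZVP this step's barrier goes from 38.1 kcal/mol to 34.4 kcal/mol: by -3.7 kcal/mol. In its class, 213 steps computed alike, the same change comes to -4.0 kcal/mol in the median and to between -4.5 kcal/mol and -3.1 kcal/mol in eight of ten: this step lies inside that span. In eight of ten or more of these steps the class's median, added to the barrier at B3LYP-D3(BJ)/def2-SVP, gave the barrier at B3LYP-D3(BJ)/def2-TZVP to within 0.9 kcal/mol: on a next step of the class computed alike allow for that much. For this step the sum is 34.1 kcal/mol and the barrier at B3LYP-D3(BJ)/def2-TZVP 34.4 kcal/mol: 0.3 kcal/mol apart, within the allowance; with nothing added the two barriers lie 3.7 kcal/mol apart; this step is itself among the 213 steps counted. On the same geometries the more reliable ωB97M-V/def2-TZVP gives this step a barrier of 42.1 kcal/mol.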